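The trimethylsilyl member: `C[C:5]#[N+:1][CH2-:7].C[Si](C)(C)[C:2]#[CH:6]>>C[Si](C)(C)[C:2]1=[CH:6][C:5](C)=[N:1][CH2:7]1`

The 4-nitrophenyl member: `C[C:5]#[N+:1][CH2-:7].O=[N+]([O-])c1ccc([C:2]#[CH:6])cc1>>C[C:5]1=[N:1][CH2:7][C:2](c2ccc([N+](=O)[O-])cc2)=[CH:6]1`

The pair shown is made of two reactions of a single class: each time, from left to right as drawn, a 1,3-dipolar cycloaddition of a nitrile ylide to an alkyne.

Both reactions have the same nitrile ylide on the left-hand side: C7 is a methylene carbon with a formal negative charge, bonded to N1, which has a formal positive charge and a triple bond to C5, and C5 bears a methyl group. Beside the ylide stands a terminal alkyne with a C6-C2 triple bond; C6 carries a hydrogen atom and C2 carries the group that differs. The right-hand side of each reaction is one neutral molecule with a five-membered ring made of C2, C6, C5, N1 and C7. Two bonds form, C5-C6 and C7-C2, and no bond breaks as drawn. C6-C2 is a double bond in the ring, the carbon-nitrogen triple bond of the ylide is a double bond there as well, and the formal charges are gone. The one group changed between the members sits directly on C2, an atom whose bonds change: on an alkyne carbon on the left-hand side, on a ring carbon bonded to C7 and C6 on the right-hand side. In the trimethylsilyl member it is joined to C2 through its silicon atom. In the 4-nitrophenyl member it is joined through a carbon atom of the benzene ring, and its nitro group lies further off, at the ring position opposite that carbon.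

The four numbers rest on the structures optimised at B3LYP-D3(BJ)/def2-SVP; for both members the reaction energy is taken between the separate, relaxed molecules of the two sides, right-hand side less left-hand side; which member has the lower, that is the more negative, reaction energy is said only for differences above 1.0 kcal/mol; the four reaction energies are electronic energies, computed for the gas phase. The reaction energies at B3LYP-D3(BJ)/def2-SVP are -87.9 kcal/mol (the trimethylsilyl member) and -95.0 kcal/mol (the 4-nitrophenyl member); the two differ by 7.1 kcal/mol, with the 4-nitrophenyl member the lower. The trimethylsilyl member has a reaction energy of -82.3 kcal/mol at B3LYP-D3(BJ)/def2-TZVP, the 4-nitrophenyl member one of -89.7 kcal/mol: a difference of 7.4 kcal/mol, and the 4-nitrophenyl member lies lower. The difference, the 4-nitrophenyl member's reaction energy less the trimethylsilyl member's, is what a formal exchange would cost or give: the 4-nitrophenyl member's reaction forwards together with the trimethylsilyl member's backwards. The shifts from B3LYP-D3(BJ)/def2-SVP to B3LYP-D3(BJ)/def2-TZVP are +5.6 kcal/mol (the trimethylsilyl member) and +5.3 kcal/mol (the 4-nitrophenyl member); the difference reads -7.1 kcal/mol at B3LYP-D3(BJ)/def2-SVP and -7.4 kcal/mol at B3LYP-D3(BJ)/def2-TZVP and so changes by 0.3 kcal/mol. For this class the count runs over 330 pairs, which draw on 305 reactions: this change of level shifts a reaction energy by 5.7 kcal/mol and the difference within a pair by 0.3 kcal/mol, median sizes; in eight pairs out of ten the difference changes by at most 0.6 kcal/mol; a lower member is named at B3LYP-D3(BJ)/def2-SVP in 193 pairs; at B3LYP-D3(BJ)/def2-TZVP that member stays lower in 174, gives way in none, and the call is too close in 19; this pair was itself counted for the class. On a further pair from this class, estimate the difference at B3LYP-D3(BJ)/def2-TZVP by the one at B3LYP-D3(BJ)/def2-SVP; eight times out of ten the two lie within 0.6 kcal/mol; the lower member stays the lower in 174 of 193 pairs that can be ranked; a difference changes by 0.3 kcal/mol in the median, a reaction energy on its own shifts by 5.7 kcal/mol: at least twice as much; agreement between the two settings is counted; the accuracy of either level is a separate matter. Held against that rule, this pair's difference changes by 0.3 kcal/mol, within the rule's 0.6 kcal/mol; and the 4-nitrophenyl member keeps the lower reaction energy from B3LYP-D3(BJ)/def2-SVP to B3LYP-D3(BJ)/def2-TZVP.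

How often such an estimate holds was counted on some computed cases of the class; for further cases it may hold less often.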